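`C1CO[B:2]([CH3:1])O1.O=[N+]([O-])c1cccc([C:8](=[O:5])[OH:4])c1`

I start with what hangs on the atoms that matter. Boron B2 carries a methyl group, C1, and is part of a five-membered ring with two oxygens and two methylene carbons. The other partner is a benzene ring with an acid group on it. The carbon of that group is C8, its carbonyl oxygen is O5, its hydroxyl oxygen is O4, and O4 carries H4. A nitro group stands meta to the acid group and takes no part in the drawn bond changes. The reaction as drawn is `C1CO[B:2]([CH3:1])O1.O=[N+]([O-])c1cccc([C:8](=[O:5])[OH:4])c1>>[CH4:1].O=[N+]([O-])c1cccc([C:8]([O:5][B:2]2OCCO2)=[O:4])c1`.

Reading the two sides against each other, B2-O5 forms and C1-H4 forms, while B2-C1 breaks and H4-O4 breaks. That makes two bonds formed and two broken. The methyl group leaves boron with the acid's hydrogen as methane, and the boron stays on the acid's oxygen. On the acid carbon, O4-C8 rises to a double bond and C8-O5 drops to a single bond.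

As drawn, from left to right, this step is a protonolysis of a carbon-boron bond by a carboxylic acid through a six-membered ring.

What I want from the calculation is how high the barrier is, and how much that figure depends on the level behind it. The saddle point and the minima on both sides were optimised at B3LYP-D3(BJ)/def2-SVP, and each other level is a single point on those structures. How large is the shift at each other level? Which way does each shift go? And what does the energy of the whole reaction come to at each level?

What follows is electronic energy at B3LYP-D3(BJ)/def2-SVP in the gas phase, with each barrier counted from the separated molecules, wherever nothing else is named.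

I change the basis set alone to begin with. Going from B3LYP-D3(BJ)/def2-SVP to B3LYP-D3(BJ)/6-31G(d)//B3LYP-D3(BJ)/def2-SVP, in electronic energy in the gas phase, raises the barrier, counted from the separated molecules, by 3.1 kcal/mol. A second basis set is the next case. Going from B3LYP-D3(BJ)/def2-SVP to B3LYP-D3(BJ)/def2-TZVP//B3LYP-D3(BJ)/def2-SVP, in electronic energy in the gas phase, raises the barrier, counted from the separated molecules, by 6.4 kcal/mol. Now comes a different density functional, with the basis set of the geometry's level kept. Going from B3LYP-D3(BJ)/def2-SVP to PBE0-D3(BJ)/def2-SVP//B3LYP-D3(BJ)/def2-SVP, in electronic energy in the gas phase, lowers the barrier, counted from the separated molecules, by 3.5 kcal/mol. The last case has both changed. Going from B3LYP-D3(BJ)/def2-SVP to PBE0-D3(BJ)/def2-TZVP//B3LYP-D3(BJ)/def2-SVP, in electronic energy in the gas phase, raises the barrier, counted from the separated molecules, by 1.6 kcal/mol.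

What do the barriers themselves come to? Level after level on the same structures (the saddle point and the minima on both sides, from B3LYP-D3(BJ)/def2-SVP), the barrier in electronic energy above the separated molecules in the gas phase reads 22.3 kcal/mol at B3LYP-D3(BJ)/def2-SVP, 25.4 kcal/mol at B3LYP-D3(BJ)/6-31G(d), 28.7 kcal/mol at B3LYP-D3(BJ)/def2-TZVP, 18.8 kcal/mol at PBE0-D3(BJ)/def2-SVP and 23.9 kcal/mol at PBE0-D3(BJ)/def2-TZVP.

Now the whole step, starting materials against products. What does the energy of the reaction come to? The calculation arrives at a -21.2 kcal/mol reaction energy at B3LYP-D3(BJ)/def2-SVP in the gas phase, in electronic energy, between the separate, relaxed molecules of the two sides. The first change of basis set gives a -24.7 kcal/mol reaction energy at B3LYP-D3(BJ)/6-31G(d)//B3LYP-D3(BJ)/def2-SVP in the gas phase, in electronic energy, between the separate, relaxed molecules of the two sides. The second change of basis set gives a -19.7 kcal/mol reaction energy at B3LYP-D3(BJ)/def2-TZVP//B3LYP-D3(BJ)/def2-SVP in the gas phase, in electronic energy, between the separate, relaxed molecules of the two sides. With the different density functional the figure is a -19.0 kcal/mol reaction energy at PBE0-D3(BJ)/def2-SVP//B3LYP-D3(BJ)/def2-SVP in the gas phase, in electronic energy, between the separate, relaxed molecules of the two sides. With both changed it is a -17.7 kcal/mol reaction energy at PBE0-D3(BJ)/def2-TZVP//B3LYP-D3(BJ)/def2-SVP in the gas phase, in electronic energy, between the separate, relaxed molecules of the two sides.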